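Student: Which bonds have to be made and broken in `C[C@@:3](O)([CH:1]=O)[C:6](N)=[O:9]>>C/[C:3](O)=[C:6](\N)[O:9][CH:1]=O`?

Tutor: The new bond C1-O9 has to form, and C3-C1 has to break. What changes in this step is this: a carbon-oxygen bond forms, a carbon-carbon bond breaks, a carbon-carbon single bond becomes a double bond and a carbon-oxygen double bond becomes a single bond; the class of this step holds steps that start from one molecule, taken from two public data sets and computed anew, that share one pattern of such changes with it. Of a structure only the changing bonds, and which of them have an atom in common, decide on membership; 10 non-hydrogen atoms is the largest member's size.

The reactant is one open-chain molecule with a backbone of three carbons: C3 in the centre, C1 at one end and C6 at the other. C3 is a fully substituted carbon, drawn with a defined configuration, and besides those two neighbours it bears a methyl group and a hydroxyl group. C1 is the carbon of a formyl group, with its own hydrogen and its own doubly bonded oxygen. C6 is the carbon of a primary amide, and it carries an amino group and the carbonyl oxygen O9. The bond that breaks joins the formyl carbon to C3, and the bond that forms joins this same carbon to O9, the amide oxygen. C3-C6 rises to a double bond, and C6-O9 drops to a single bond. At the saddle point, C1, C3, C6 and O9 form a ring of four atoms. The product is an open-chain formate ester of an enol: C3 now bears its methyl and hydroxyl groups on a carbon-carbon double bond, and C6, at the other end of that double bond, bears the amino group and O9, which links it to the formyl carbon C1.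

Measured from the minimum at the reactant end of the path, the two barriers share one level, B3LYP-D3(BJ)/def2-SVP, which also gave geometries and harmonic frequencies; the gas counts as ideal, 1 atm, 298.15 K; in this class one molecule passes through the saddle point. Zero-point energy, thermal enthalpy and entropy all change on the way up; the first two changes, and minus the temperature times the third, make the electronic barrier a free energy of activation. In free energy the barrier of this step reads 51.9 kcal/mol, in electronic energy 52.5 kcal/mol: they differ by the correction, -0.6 kcal/mol. 244 steps counted for the class: a median correction of -1.8 kcal/mol, four in five between -3.2 kcal/mol and -0.4 kcal/mol; this step's correction lies inside that range. Taking 1.8 kcal/mol off the electronic barrier of each of these steps gave the one in free energy to within 1.4 kcal/mol in at least four cases in five: the margin to keep. Checked on this step itself: 50.7 kcal/mol from the rule, 51.9 kcal/mol from the calculation, a distance of 1.2 kcal/mol, inside the margin.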